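Which bonds have to be made and broken in `N#CC[N:7]=[N+:3]=[N-:2].CC(=O)[C:8]#[CH:5]>>CC(=O)[c:8]1[n:2][n:3][n:7](CC#N)[cH:5]1`, and between which of N7, N2, C5 and C8?

The step drawn here, read from left to right, is a 1,3-dipolar cycloaddition of an azide to an alkyne.

Two bonds form: N7-C5 and N2-C8. What is gone on the product side? Every pair of atoms bonded on the left is still bonded on the right, so no connection breaks outright.

What are the two molecules on the left? `N#CC[N:7]=[N+:3]=[N-:2]` is an organic azide, with the chain N7, N3, N2 carrying a positive formal charge on N3 and a negative one on N2. A methylene group joins N7 to a cyano group. `[CH:5]#[C:8]C(C)=O` is a ketone and a terminal alkyne: C5 bears a hydrogen, C8 bears an acetyl group, and a triple bond joins the two.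

What stands on the right? `CC(=O)[c:8]1[cH:5][n:7](CC#N)[n:3][n:2]1` is a triazole, a neutral ring of five atoms: three nitrogens and two carbons. Its ring runs N7, N3, N2, C8, C5 and back to N7.

Which ends meet? N7, with its methylene and cyano group, is bonded to C5, the carbon with the hydrogen. N2, the end of the azide chain, is bonded to C8, the carbon with the acetyl group. C5-C8, drawn triple in the alkyne, is a ring bond in the product; N7-N3 and N3-N2, drawn double in the azide, are ring bonds as well.

Reaction energies are differences between the separate, relaxed molecules of the two sides; the geometries come from B3LYP-D3(BJ)/def2-SVP and stay the same at both levels; the energies are electronic, in the gas phase. For this step the calculation gives a reaction energy of -74.5 kcal/mol at B3LYP/def2-SVP and of -79.7 kcal/mol at B3LYP-D3(BJ)/def2-SVP; the shift is -5.2 kcal/mol. Among the 427 steps counted for this class, the median shift is -6.7 kcal/mol and eight of ten fall between -8.2 kcal/mol and -5.3 kcal/mol; this step, one of those counted, lies over that span. Given a further step of the class, the estimate of the reaction energy at B3LYP-D3(BJ)/def2-SVP is the value at B3LYP/def2-SVP less 6.7 kcal/mol, with a margin of 1.5 kcal/mol, as far as that span reaches from the median; the margin is on the shift between the two levels alone, not on how accurate either level is. Worked on this step, -74.5 kcal/mol less 6.7 kcal/mol makes -81.2 kcal/mol; the calculation at B3LYP-D3(BJ)/def2-SVP has -79.7 kcal/mol; 1.5 kcal/mol apart, inside the margin; since the margin is the span's longer side, a step beyond the end nearer the median can still lie inside it.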